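`Clc1ccc(/[CH:3]=[S+:2]/[O-:6])cc1.c1coc([C:8]#[CH:9])c1`

Two new bonds have to be made, C3-C8 and O6-C9, and no bond breaks outright as drawn. Two multiple bonds each lose an order: the double bond C3-S2 drops to a single bond, and the triple bond C8-C9 drops to a double bond. The whole reaction is written `Clc1ccc(/[CH:3]=[S+:2]/[O-:6])cc1.c1coc([C:8]#[CH:9])c1>>Clc1ccc([C@@H:3]2[S:2][O:6][CH:9]=[C:8]2c2ccco2)cc1`.

One reactant is `Clc1ccc(/[CH:3]=[S+:2]/[O-:6])cc1`. Its carbon C3 carries one hydrogen and a para-chlorophenyl group and is doubly bonded to S2. S2 bears a formal positive charge, and O6, attached to S2 by a single bond, bears a formal negative charge. As drawn, the aryl group stands trans to O6 across the double bond, which places the hydrogen on C3 cis to O6. The chlorine sits on the ring carbon para to the one that holds C3.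

The other reactant is `c1coc([C:8]#[CH:9])c1`, a terminal alkyne attached to a furan ring. C8 is the internal alkyne carbon, bonded to the furan ring at the carbon next to the ring oxygen. C9 is the terminal alkyne carbon and carries one hydrogen.

The chain of C3, S2 and O6 has C3 and O6 as its two ends. In this pairing, the furan-bearing alkyne carbon goes to the carbon end and the hydrogen-bearing alkyne carbon goes to the oxygen end.

The product is `Clc1ccc([C@@H:3]2[S:2][O:6][CH:9]=[C:8]2c2ccco2)cc1`, a neutral five-membered ring of one sulfur, one oxygen and three carbons, running C3, S2, O6, C9, C8 and back to C3. C3 is now a saturated stereocentre, drawn with one configuration, and it holds its hydrogen and the para-chlorophenyl group. C8 holds the furan ring, and C9 holds its hydrogen and the ring oxygen O6. The aryl and furan rings stand on neighbouring ring atoms, and both are intact as drawn.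

For this reaction's class there is a card, counted over 49 reactions that we computed ourselves; as drawn, each is a 1,3-dipolar cycloaddition of a sulfine (a thiocarbonyl oxide) to an alkyne, and each has a path that joins its two ends; all of them are computed here along the path that bonds the substituted carbon of the alkyne to the carbon end of the dipole, and vary in the group trans to the oxygen on the thiocarbonyl S-oxide's hydrogen-bearing carbon and in the group on the triple bond; this reaction, of which the same holds, is not among them. A barrier counts from the separated molecules; all energies are electronic, at ωB97M-V/def2-TZVP//B3LYP-D3(BJ)/def2-SVP in the gas phase. The card's median barrier, 16.8 kcal/mol, serves as the estimate for this reaction; eight of ten of the card's barriers lie between 14.8 kcal/mol and 23.4 kcal/mol. With each member left out in turn, the median of the others misses its barrier by 2.6 kcal/mol on the mean and comes within two kcal/mol for 53% of them. This reaction's barrier from the calculation itself is 18.6 kcal/mol. That lies inside the span of the card's middle eight tenths. At 1.8 kcal/mol too low, the estimate's miss is smaller than the card's mean error of 2.6 kcal/mol. At the saddle point, C3-C8 measures 2.29 Å to 2.43 Å in eight of ten of the card's reactions; the estimate, their median, is 2.35 Å, the calculated length 2.41 Å, 0.06 Å apart; O6-C9 measures 1.92 Å to 2.09 Å in eight of ten of the card's reactions; the estimate, their median, is 2.02 Å, the calculated length 1.95 Å, 0.07 Å apart. Which of the two forming bonds is the longer, the estimate has right: C3-C8. As judged by how far its bonds have changed, the saddle point is early.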